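The two molecules are `C=C` and `C=CC`, and the whole change reads `[CH2:4]=[CH2:2].C[CH:5]=[CH2:6]>>[CH:4]#[CH:2].C[CH2:5][CH3:6]`. In the first molecule C2 and C4 are joined by a double bond; C2 carries H2 and C4 carries H4. In the second molecule C5 and C6 share a double bond. C5 bears a methyl group, while C6 is an unsubstituted methylene end.

Which bonds must change? C4-H4 breaks and C2-H2 breaks. C5-H4 forms and C6-H2 forms. The products are `C#C` and `CCC`. At the transition state the reacting atoms form a ring of six atoms.

What would one expect from the structures alone? The forecaster reasoned that turning a double bond into a triple bond should cost more than saturating the other double bond gives back. From this cost it expected a late transition state. It also expected the barrier to be high, since the climb should exceed the energy of the reaction itself.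

What should the methyl group do? The forecaster thought that it is the only source of asymmetry. It reasoned that the hydrogen going to the methylene end should run ahead, because the developing radical or charge character would then rest on the more substituted carbon. So C2-H2 was expected to change before C4-H4. The forecaster still expected one continuous stage through one transition state.

Two conventions come before the numbers. On the energies, what follows is electronic energy at B3LYP-D3(BJ)/def2-SVP in the gas phase wherever nothing else is named, with each barrier counted from the complex of the two partners. On the bonds, by bond order is meant the Wiberg bond order in the IAO basis, by charge the IAO charge.

Where do the four hydrogen contacts stand near the reactant end? In the calculation, at 4% of the stretch of the path in which the bonds change the electronic energy at B3LYP-D3(BJ)/def2-SVP in the gas phase is 19.0 kcal/mol above the complex of the two partners, with C5-H4 at 1.84 Å (bond order 0.05), C6-H2 at 1.85 Å (0.06), C4-H4 at 1.09 Å (0.90), C2-H2 at 1.08 Å (0.90).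

Where along this stretch is the top? The transition state lies at 48% of the stretch of the path in which the bonds change. Regarding its position, the blind forecast that the transition state would be late does not hold: judged by how far the bond changes have come, the transition state is central.

How high is the top? The path itself has a barrier of 56.0 kcal/mol in electronic energy above the complex of the two partners at B3LYP-D3(BJ)/def2-SVP in the gas phase. A single-point energy on the same geometry yields a barrier of 62.0 kcal/mol in electronic energy above the complex of the two partners at ωB97M-V/def2-TZVP//B3LYP-D3(BJ)/def2-SVP in the gas phase. As to the height, the blind forecast of 60.0 kcal/mol for the barrier in electronic energy above the complex of the two partners at B3LYP-D3(BJ)/def2-SVP in the gas phase lies 4.0 kcal/mol over the calculated value.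

Do the two hydrogens leave one after the other? For the bond at C2, C2-H2 reaches half of its change at 44% of the stretch of the path in which the bonds change. For the bond at C4, C4-H4 reaches half of its change at 47% of that stretch. Turning to the sequence: the blind forecast that C2-H2 would change before C4-H4 along the path does not hold: along the path C2-H2 and C4-H4 change together. On the receiving side, along the path C6-H2 and C5-H4 change together.

What is there to look at beyond the top? The same four distances, now on the product side: at 76% of the stretch of the path in which the bonds change the electronic energy at B3LYP-D3(BJ)/def2-SVP in the gas phase is 42.4 kcal/mol above the complex of the two partners, with C5-H4 at 1.11 Å (bond order 0.83), C6-H2 at 1.11 Å (0.86), C4-H4 at 1.69 Å (0.11), C2-H2 at 1.74 Å (0.10).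

Does the path break up into parts anywhere? The blind forecast that the path would run in one stage holds: the path has a single stage.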